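`[BH3-:3][NH3+:6].COC[C:1](c1ccc(F)cc1)=[O:9]>>[BH2:3][NH2:6].COC[C@@H:1](c1ccc(F)cc1)[OH:9]`

`[BH3-:3][NH3+:6].COC[C:1](c1ccncc1)=[O:9]>>[BH2:3][NH2:6].COC[C@@H:1](c1ccncc1)[OH:9]`

The two reactions shown share their class: either one, taken from left to right as drawn, is a transfer of two hydrogens from an amine borane to a carbonyl group.

The single change between the two structures is the group on C1: the 4-fluorophenyl member carries a benzene ring with a fluorine atom on the ring carbon opposite the attachment to C1, and the 4-pyridyl member carries a six-membered ring with a ring nitrogen atom at that opposite position. In each member, the left-hand side holds the amine borane, with a formal negative charge on B3 and a formal positive charge on N6, and a ketone in which C1 is double-bonded to O9 and also bears a methoxymethyl group. The right-hand side holds a neutral molecule in which B3 and N6 each keep two hydrogens, and a secondary alcohol. Two bonds are new on the right-hand side, H3-C1 and H6-O9. Two are gone, B3-H3 and H6-N6. C1-O9 drops to a single bond, and the formal charges on B3 and N6 are gone. On both sides, the changed group sits on C1, an atom whose bonds change, and is joined to it through a ring carbon. The fluorine-bearing carbon and the ring nitrogen lie further off, across the ring.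

Either member's reaction energy is a difference between the separate, relaxed molecules of the two sides: right-hand side less left-hand side; reaction energies are ranked with their signs, the more negative being the lower, and not ranked at 1.0 kcal/mol or less apart; at neither level is a structure relaxed again: reactants and products stand as optimised at B3LYP-D3(BJ)/def2-SVP; neither the kind of energy nor the medium changes: each number is an electronic reaction energy in the gas phase.

At B3LYP-D3(BJ)/def2-SVP, -17.6 kcal/mol is computed as the reaction energy of the 4-fluorophenyl member, -21.5 kcal/mol as that of the 4-pyridyl member; the difference comes to 3.9 kcal/mol, and the lower value belongs to the 4-pyridyl member.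

The 4-fluorophenyl member's reaction energy at ωB97M-V/def2-TZVP amounts to -20.8 kcal/mol, the 4-pyridyl member's to -24.8 kcal/mol: the 4-pyridyl member is lower in reaction energy by 4.0 kcal/mol.

Subtracting the 4-fluorophenyl member's reaction energy from the 4-pyridyl member's gives the energy of a formal exchange: the 4-pyridyl member's reaction forwards, the 4-fluorophenyl member's backwards.

On going from B3LYP-D3(BJ)/def2-SVP to ωB97M-V/def2-TZVP the reaction energy of the 4-fluorophenyl member shifts by -3.2 kcal/mol, the one of the 4-pyridyl member by -3.3 kcal/mol; with its sign, the difference is -3.9 kcal/mol before and -4.0 kcal/mol after the change, 0.1 kcal/mol apart.

For this class the count runs over 271 pairs, which draw on 249 reactions: this change of level shifts a reaction energy by 1.7 kcal/mol and the difference within a pair by 0.5 kcal/mol, median sizes; in eight pairs out of ten the difference changes by at most 1.3 kcal/mol; of 198 pairs with a lower member at B3LYP-D3(BJ)/def2-SVP, that member is still the lower at ωB97M-V/def2-TZVP in 183, the other one in none, and the call is too close in 15; this pair was itself counted.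

In the case of one more pair from this class, the difference at B3LYP-D3(BJ)/def2-SVP is kept as the estimate at ωB97M-V/def2-TZVP, with 1.3 kcal/mol either way covering eight cases out of ten; the lower member stays the lower in 183 of 198 pairs that can be ranked; for a single reaction energy the median shift is 1.7 kcal/mol, two times the difference's 0.5 kcal/mol or more; the accuracy of either level is not what these counts test.

This pair's own difference changes by 0.1 kcal/mol between the two settings, within the rule's 1.3 kcal/mol; the 4-pyridyl member stays the lower member, at B3LYP-D3(BJ)/def2-SVP and at ωB97M-V/def2-TZVP.

How often such an estimate holds was counted on some computed cases of the class; for further cases it may hold less often.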